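Here is the step as drawn; begin with what sits on the reacting atoms: `c1cc(oc1CO[C@H]1O[C@H]([C@H](O)[C@@H](C1)OC)C)[CH:6]=[O:7].c1c(N2N=C3N(CCC3)[C:8]2)cccc1.CO>>O[C@@H]1[C@@H](C[C@H](O[C@H]1C)OCc1oc(cc1)[C@H:6]([c:8]1[n+](nc2n1CCC2)-c1ccccc1)[O-:7])OC.CO`. What do you see at C6? It is an aldehyde carbon, doubly bonded to O7, carrying one hydrogen and joined directly to a furan ring. And at C8? It is the carbene carbon of a five-membered ring, bonded to two nitrogens, and one of those nitrogens carries a phenyl group. In kind, the step is an addition of an N-heterocyclic carbene to an aldehyde, with methanol beside the oxygen. Which bonds have to change? In the product C6-C8 is a new bond and C6-O7 drops to a single bond, with a formal negative charge on O7 and a formal positive charge in the ring of C8. The methanol is drawn unchanged on both sides.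

What barrier would you expect from the structures alone? The forecaster saw the structures, the bonds that change, the method and the questions, and no number. The forecaster reasoned that separating charge in the gas phase would be costly. It thought the methanol would stabilise O7 as charge built there. The forecaster expected the nearby triazolium cation to attract that oxygen strongly. It reasoned that the furan ring would donate into the carbonyl and raise the barrier. The forecaster assumed that the reactants would lie together, and it reasoned that this would spare the barrier the entropy penalty. What about the distance C6-C8 at the transition state? The forecaster reasoned that methanol assistance would favour an earlier saddle point, and it thought that charge separation in the gas phase would favour a later one.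

Now look at the transition state itself. In the optimised structure you find C6-C8 of length 2.04 Å at the transition state, set against a C6-C8 distance of 1.54 Å at the end of the path. The blind guess of 2.03 Å for C6-C8 in the transition state ended up 0.01 Å too short. GFN2-xTB provided the Wiberg bond orders. How far have C6-C8 and C6-O7 changed there? The computed structure carries a bond order of 0.39 for C6-C8 at the transition state and a bond order of 1.55 for C6-O7.

How large is the barrier? Both geometries and energies come from OrbMol v2, a neural network potential. The potential imitates ωB97M-V/def2-TZVPD. Each electronic energy holds a correction from a small network taught on related steps at the potential's target DFT level. Gas-phase free energy (Grimme's treatment of low modes, 1 atm and 298 K) is meant, measured from the starting minimum; at the reactant end the molecules lie together as a single complex. The computation finds a 7.7 kcal/mol barrier. The blind guess of 12.0 kcal/mol for the barrier was 4.3 kcal/mol too high. And where does the step finish? Next comes a -0.5 kcal/mol reaction energy, between the minima at either end, where the products lie together as one complex. The barrier counts from a single conformer and arrangement of the partners, and a lower one may exist. The drawing leaves out a hydrogen bond from a hydroxyl hydrogen of the methanol to O7, present at all three points. The thermal terms stem from the uncorrected potential.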